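`C[C@@:7]12CC[C@@H:9]([N:3]=[N:4]1)[N:6]=[N:1]2>>C[C:7]1=[N:4][N:3]=[CH:9]CC1.[N:6]#[N:1]`

`C[C@:7]12C[C@H](Sc3ccccc3)[C@H:9]([N:3]=[N:4]1)[N:6]=[N:1]2>>C[C:7]1=[N:4][N:3]=[CH:9][C@@H](Sc2ccccc2)C1.[N:6]#[N:1]`

Taken from left to right as drawn, each of the two reactions is a retro-Diels-Alder loss of dinitrogen from the bridged adduct of an azine and an alkene or allene.

Same core on the left in both members: a bridged bicycle with C7 and C9 as bridgeheads, linked by three bridges, namely the N3-N4 unit, the N1-N6 unit and a two-carbon chain. C7 carries the methyl group, C9 a hydrogen. On the right each member has two molecules: dinitrogen, made of N1 and N6, and a six-membered ring of C7, N4, N3, C9 and the two chain carbons.

Bond changes, the same for both members: C7-N1 and N6-C9 break. With those two gone, N1 and N6 are a molecule of their own. No pair of atoms is joined on the right that was unjoined on the left; what the right-hand side has that the left-hand side has not is multiple bonds. N1-N6 rises to a triple bond, C7-N4 and C9-N3 each rise to a double bond, and N3-N4 drops to a single bond.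

The one changed group: the chain carbon bonded to C9 carries two hydrogens in the hydrogen member, and in the phenylthio member one of them is replaced by a phenylthio group, attached through sulfur. That carbon stays bonded to C9 on each side, so the group sits next to an atom whose bonds change, on the left in the bridge and on the right in the six-membered ring. C7 is further off, across the other chain carbon.

Either member's reaction energy is a difference between the separate, relaxed molecules of the two sides: right-hand side less left-hand side; lower means more negative or less positive, and a lower member is named only where the two differ by more than 1.0 kcal/mol; neither kind of energy has structures of its own: structures and harmonic frequencies are those of B3LYP-D3(BJ)/def2-SVP; the four reaction energies are computed at B3LYP-D3(BJ)/def2-SVP for the gas phase; free energy is meant at 298.15 K, with each molecule as an ideal gas at 1 atm; where one molecule becomes two, vibration is traded for the free motion of a further molecule, and the entropy so gained puts the reaction energy in free energy below the electronic one.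

The hydrogen member has a reaction energy of -32.3 kcal/mol in electronic energy, the phenylthio member one of -35.2 kcal/mol: the phenylthio member is lower in reaction energy by 2.9 kcal/mol.

For the reaction energy in free energy the calculation returns -47.5 kcal/mol for the hydrogen member and -50.1 kcal/mol for the phenylthio member: the phenylthio member is lower in reaction energy by 2.6 kcal/mol.

The phenylthio member's reaction energy less the hydrogen member's equals the energy of an exchange on paper, in which the phenylthio member's reaction runs forwards and the hydrogen member's backwards.

Between electronic energy and free energy the shifts in reaction energy are -15.2 kcal/mol for the hydrogen member, -14.9 kcal/mol for the phenylthio member; that takes the difference from -2.9 kcal/mol to -2.6 kcal/mol: a change of 0.3 kcal/mol.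

Within the class (416 counted pairs from 385 reactions), this change of the kind of energy shifts a reaction energy by 15.3 kcal/mol and the difference within a pair by 0.2 kcal/mol, median sizes; in eight pairs out of ten the difference changes by at most 0.4 kcal/mol; 191 pairs can be ranked in electronic energy, and in free energy the ranking is unchanged in 174, reversed in none and lost, as too close, in 17; the pairs counted for the class include this pair.

For a pair of the class that was not counted, the difference in electronic energy serves as the estimate in free energy, to within 0.4 kcal/mol eight times out of ten; of the 191 ranked pairs the ranking survives in 174; a difference changes by 0.2 kcal/mol in the median, a reaction energy on its own shifts by 15.3 kcal/mol: at least twice as much; whether the harmonic treatment is right in itself, these counts do not say.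

In this pair the difference changes by 0.3 kcal/mol, within the rule's 0.4 kcal/mol; the phenylthio member stays the lower member, in electronic energy and in free energy.

How often such an estimate holds was counted on some computed cases of the class; for further cases it may hold less often.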